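`COC/[CH:1]=[CH:2]/[CH:8]=[CH:7]/C.FC(F)C[CH:6]=[O:4]`

Six atoms make up the ring in which the bonds change at the saddle point: C1, C2, C8, C7, O4 and C6. The reaction as drawn is `COC/[CH:1]=[CH:2]/[CH:8]=[CH:7]/C.FC(F)C[CH:6]=[O:4]>>COC[C@@H:1]1[CH:2]=[CH:8][C@H:7](C)[O:4][C@@H:6]1CC(F)F`. The step drawn here, read from left to right, is a hetero-Diels-Alder reaction of a diene with a heterodienophile. The diene `C/[CH:7]=[CH:8]/[CH:2]=[CH:1]/COC` has four carbons in its conjugated chain, C1, C2, C8 and C7, with a methoxymethyl group on C1 and a methyl group on C7. The partner `[O:4]=[CH:6]CC(F)F` brings the carbon-oxygen double bond C6-O4, and C6 carries a difluoroethyl group. Two new bonds must form: C1-C6 joins the end of the diene that bears the methoxymethyl group to the carbonyl carbon, and C7-O4 joins the end that bears the methyl group to the carbonyl oxygen. C2-C8 rises to a double bond. C1-C2 drops to a single bond. C8-C7 drops to a single bond. C6-O4 drops to a single bond as well, and O4 ends up bonded to both C6 and C7. The three substituents stay on the carbons that carried them. The transition state of this step is endo.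

The saddle point and the minima on both sides were optimised at B3LYP-D3(BJ)/def2-SVP in the gas phase. How high is the barrier for this step, and what reaction energy goes with it? What do other levels give for the same saddle point, and by how much do their numbers differ? Unless something else is named, barriers are counted from the separated molecules and given in electronic energy, in the gas phase, at B3LYP-D3(BJ)/def2-SVP. In the calculation the step has a barrier that comes to 13.9 kcal/mol above the separated molecules, in electronic energy at B3LYP-D3(BJ)/def2-SVP in the gas phase. For the whole step the computed result is a -30.2 kcal/mol reaction energy between the separate, relaxed molecules of the two sides, in electronic energy at B3LYP-D3(BJ)/def2-SVP in the gas phase.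

Every further level is a single point on the structures from that optimisation. The next one keeps the functional and exchanges the basis set: B3LYP-D3(BJ)/6-31G(d). Here the step has a barrier that comes to 14.0 kcal/mol above the separated molecules, in electronic energy at B3LYP-D3(BJ)/6-31G(d)//B3LYP-D3(BJ)/def2-SVP in the gas phase. The whole step comes out with a -30.0 kcal/mol reaction energy between the separate, relaxed molecules of the two sides, in electronic energy at B3LYP-D3(BJ)/6-31G(d)//B3LYP-D3(BJ)/def2-SVP in the gas phase. From B3LYP-D3(BJ)/def2-SVP to B3LYP-D3(BJ)/6-31G(d)//B3LYP-D3(BJ)/def2-SVP the barrier, counted from the separated molecules, moves by 0.1 kcal/mol: the two values count as about the same; both barriers are in electronic energy in the gas phase.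

The remaining level exchanges functional and basis set alike: ωB97M-V/def2-TZVP. The saddle point now lies at a barrier that comes to 20.6 kcal/mol above the separated molecules, in electronic energy at ωB97M-V/def2-TZVP//B3LYP-D3(BJ)/def2-SVP in the gas phase. For the two sides the computed result is a -31.8 kcal/mol reaction energy between the separate, relaxed molecules of the two sides, in electronic energy at ωB97M-V/def2-TZVP//B3LYP-D3(BJ)/def2-SVP in the gas phase. From B3LYP-D3(BJ)/def2-SVP to ωB97M-V/def2-TZVP//B3LYP-D3(BJ)/def2-SVP the barrier, counted from the separated molecules, rises by 6.7 kcal/mol; both barriers are in electronic energy in the gas phase.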